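Start with what the drawing of the azide `COC[N:6]=[N+:5]=[N-:3]` shows, and ask what it can tell us. N6 carries the methoxymethyl group, N5 stands in the middle of the chain of three nitrogens with a formal plus charge, and N3 is the bare terminal nitrogen with a formal minus charge. The partner `N#CC[CH:7]=[CH2:1]` has two unlike alkene carbons: C1 is a bare methylene end, and C7 carries the cyanomethyl group. Either end of the azide can reach either end of the double bond, so two orientations have to be examined.

What does each orientation make? The substituted carbon at substituted nitrogen path is drawn as `COC[N:6]=[N+:5]=[N-:3].N#CC[CH:7]=[CH2:1]>>COC[N:6]1[N:5]=[N:3][CH2:1][C@H:7]1CC#N`. There N6-C7 forms and N3-C1 forms, and the product `COCN1N=NC[C@H]1CC#N` has the methoxymethyl group and the cyanomethyl group on neighbouring ring atoms. The substituted carbon at terminal nitrogen path is drawn as `COC[N:6]=[N+:5]=[N-:3].N#CC[CH:7]=[CH2:1]>>COC[N:6]1[N:5]=[N:3][C@H:7](CC#N)[CH2:1]1`. There N6-C1 forms and N3-C7 forms, and the product `COC[N:6]1[CH2:1][C@@H:7](CC#N)[N:3]=[N:5]1` has the methylene carbon C1 between the two atoms that carry those groups. Two bonds form on each path, and each product is a five-membered ring. On both paths, N6-N5 drops to a single bond, and the double bond between C1 and C7 drops to a single bond. The bonds that change are thus the same in kind, and only the pairing differs.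

What could one expect from the structures alone? The forecaster mistook N3 for the nucleophilic end of the azide and N6 for its electrophilic end, though in an azide the substituted nitrogen is the nucleophilic end and the terminal nitrogen the electrophilic one. The forecaster thought that the cyano group would pull electron density inductively, and that the larger lobe of the alkene's unoccupied orbital would lie on C1. On the forecaster's view of the azide, N3 should then attack C1, and N6 should close onto C7. The forecaster expected that bringing the two groups onto adjacent atoms would work against this orientation. The forecaster judged that the electronic preference would remain, and that the substituted carbon at substituted nitrogen path would have the lower barrier.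

Unless something else is named, barriers are counted from the separated molecules and given in electronic energy, in the gas phase, at ωB97M-V/def2-TZVP//B3LYP-D3(BJ)/def2-SVP. As for the two barriers, the blind forecast that the substituted carbon at substituted nitrogen path would have the lower barrier does not hold: the barrier in electronic energy above the separated molecules at ωB97M-V/def2-TZVP//B3LYP-D3(BJ)/def2-SVP in the gas phase on the substituted carbon at substituted nitrogen path, 18.3 kcal/mol, and that on the substituted carbon at terminal nitrogen path, 18.4 kcal/mol, are about the same.

How wide is the gap between those two barriers? The barrier in electronic energy above the separated molecules at ωB97M-V/def2-TZVP//B3LYP-D3(BJ)/def2-SVP in the gas phase of the substituted carbon at terminal nitrogen path and that of the substituted carbon at substituted nitrogen path lie 0.1 kcal/mol apart, which counts as about the same. The substituted carbon at substituted nitrogen path and the substituted carbon at terminal nitrogen path lie too close to name a winner.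

The energies alone leave a further question open: what do the two transition states look like from the side of the bonds? At either transition state the reacting atoms form a ring of five atoms. Bond orders are Wiberg bond orders in the IAO basis, at B3LYP-D3(BJ)/def2-SVP.

How far have the forming bonds of the substituted carbon at substituted nitrogen path come? N6-C7 has made 32% of its change in bond order at the transition state of the substituted carbon at substituted nitrogen path, and N3-C1 has made 38% of its change in bond order.

And those of the substituted carbon at terminal nitrogen path? N6-C1 has made 36% of its change in bond order at the transition state of the substituted carbon at terminal nitrogen path, and N3-C7 has made 36% of its change in bond order.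

Do the two paths part once each pair is averaged? The mean share of their change in bond order that the two forming bonds have made at the transition state of the substituted carbon at substituted nitrogen path, 35%, and that at the transition state of the substituted carbon at terminal nitrogen path, 36%, are about the same.

An average still leaves open how even each pair is, and that needs a number of its own. The synchronicity at the transition state of the substituted carbon at substituted nitrogen path, 0.93, is smaller than that at the transition state of the substituted carbon at terminal nitrogen path, 0.99.

Where does the saddle point stand on the way from the separated molecules to the ring? The transition state is early in both paths.

What of the far end of each path, the two rings themselves? The reaction energy in electronic energy between the separate, relaxed molecules of the two sides at ωB97M-V/def2-TZVP//B3LYP-D3(BJ)/def2-SVP in the gas phase on the substituted carbon at substituted nitrogen path, -32.7 kcal/mol, and that on the substituted carbon at terminal nitrogen path, -32.1 kcal/mol, are about the same.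

One check remains: what do the barriers look like at the level used for the geometries? There, the barrier in electronic energy above the separated molecules at B3LYP-D3(BJ)/def2-SVP in the gas phase on the substituted carbon at substituted nitrogen path, 11.0 kcal/mol, and that on the substituted carbon at terminal nitrogen path, 11.2 kcal/mol, are about the same.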